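What is the barrier of this step, and what can I carry from it to a further step of its class?

Start with the groups at the reacting atoms. In the alkyne `[CH:3]#[C:8]C`, C8 bears a methyl group and C3, the other end of the triple bond, bears one hydrogen. In the sulfenic acid `C[S:1][OH:4]`, S1 bears a methyl group and O4, and O4 holds the hydrogen H4. Written out with its labels, the step is `C[C:8]#[CH:3].C[S:1][OH:4]>>C[C:8](=[CH2:3])[S@:1](C)=[O:4]`. The step drawn here, read from left to right, is a syn addition of a sulfenic acid to an alkyne over five centres, giving the vinyl sulfoxide.

H4 moves from oxygen to carbon: O4-H4 breaks and C3-H4 forms. On the neighbouring alkyne carbon, C8-S1 forms. C3-C8, a triple bond in the alkyne, is drawn double in `[CH2:3]=[C:8](C)[S@:1](C)=[O:4]`. There C3 is a methylene end with two hydrogens, C8 bears the sulfur beside its methyl group, and S1 carries a doubly bonded O4 and is drawn as a stereocentre.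

The two barriers told here count from the separated molecules; in this class two molecules meet at the saddle point; all at B3LYP-D3(BJ)/def2-SVP, geometries and harmonic frequencies too, as ideal gases at 298.15 K and 1 atm each. From electronic to Gibbs free energy a barrier adds three changes: zero-point energy, thermal enthalpy, and entropy times minus the temperature. In free energy the barrier of this step reads 17.7 kcal/mol, in electronic energy 8.0 kcal/mol: they differ by the correction, +9.7 kcal/mol. At the saddle point the two partners travel and tumble as one body; the free motion that is lost shows in the entropy term, +11.9 kcal/mol by itself. Four in five of 338 counted steps of the class show a correction from +9.4 kcal/mol to +12.2 kcal/mol, median +10.7 kcal/mol; this step's correction lies inside that range. With only the electronic barrier of a further step in hand: add 10.7 kcal/mol, keep 1.5 kcal/mol as margin; at least four of five counted steps lay inside. Checked on this step itself: 18.7 kcal/mol from the rule, 17.7 kcal/mol from the calculation, a distance of 1.0 kcal/mol, inside the margin.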